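Question: which bonds does this step change, and what sits at its reacting atoms?

On the left stands `COC[C@@H:9]([C:1](C)=[O:8])[SiH:2](C)C`, where C9 carries one hydrogen, a methoxymethyl group, the carbonyl carbon C1 and the silicon Si2, while C1 carries a methyl group and the carbonyl oxygen O8, and Si2 bears one hydrogen and two methyl groups. This molecule is a ketone with a dimethylsilyl group on its alpha carbon, and C9, with four different partners, is a stereocentre as drawn. On the right stands `COC/[CH:9]=[C:1](\C)[O:8][SiH:2](C)C`, a silyl enol ether. The step drawn here, read from left to right, is a 1,3-shift of a silyl group from carbon to oxygen. Si2 passes from C9 to O8. Si2-O8 is the new bond on the product side, and Si2-C9 breaks. C9-C1 rises to a double bond, and C1-O8 drops to a single bond. In the product, C9 has three partners and is no stereocentre: its hydrogen, the methoxymethyl group and C1. The new double bond is drawn with the methoxymethyl group cis to the methyl group on C1.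

The geometries come from B3LYP-D3(BJ)/def2-SVP and stay the same at both levels; by reaction energy is meant the difference between the reactant and the product, each at its lowest located minimum; all energies are electronic energies in the gas phase. This step's reaction energy is -4.9 kcal/mol at B3LYP-D3(BJ)/def2-SVP and -6.6 kcal/mol at ωB97M-V/def2-TZVP, a shift of -1.7 kcal/mol. Within the class, over 203 counted steps, the shift has a median of -1.8 kcal/mol, eight of ten from -2.6 kcal/mol to -0.4 kcal/mol; this step, one of those counted, lies inside that span. With a further step of this class in hand, the reaction energy at ωB97M-V/def2-TZVP is estimated as the one at B3LYP-D3(BJ)/def2-SVP less 1.8 kcal/mol, give or take 1.4 kcal/mol (how far that span reaches from its median); what the margin covers is the shift's spread among the counted steps, not the error of either level. On this step: -4.9 kcal/mol less 1.8 kcal/mol gives -6.7 kcal/mol, against -6.6 kcal/mol at ωB97M-V/def2-TZVP, 0.1 kcal/mol away, inside the margin.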